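`CC[C:2]#[N+:4][CH2-:5].COC[C:6]#[N:9]`

Let's begin with what stays the same in both reactions. One partner is `CC[C:2]#[N+:4][CH2-:5]` each time, with C2 joined to N4 and N4 joined to the methylene end, C5. The other partner always brings a cyano group, C6 joined to N9. Take the methoxymethyl member as drawn: `CC[C:2]#[N+:4][CH2-:5].COC[C:6]#[N:9]>>CC[C:2]1=[N:4][CH2:5][N:9]=[C:6]1COC`. What has to happen? You can read it off the drawing: C2-C6 forms and C5-N9 forms, and the two partners end up in one ring. How big is that ring? Count the atoms in `CCC1=NCN=C1COC` and you get five.

Now, what is changed? One group, the one on C6: methoxymethyl in `COC[C:6]#[N:9]`, propyl in `CCC[C:6]#[N:9]`. Notice where it sits: directly on C6, an atom that gains a bond. That leaves you with three questions. What does the swap do to the barrier? What happens at the two new bonds in the transition state? And where does each reaction end?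

Take the barrier to begin with. Energies are given in electronic energy at ωB97M-V/def2-TZVP//B3LYP-D3(BJ)/def2-SVP in the gas phase, unless something else is named, and a barrier is counted from the separated molecules. What happens when methoxymethyl gives way to propyl? Going from the methoxymethyl member to the propyl member raises the barrier in electronic energy above the separated molecules at ωB97M-V/def2-TZVP//B3LYP-D3(BJ)/def2-SVP in the gas phase by 3.7 kcal/mol, from 4.8 kcal/mol to 8.5 kcal/mol.

Now look at each transition state. The group stands on C6. The bond to ask about is C2-C6, then C5-N9 at the nitrogen of that same cyano group. How long is each, and how far has each come? Bond orders are Wiberg bond orders in the IAO basis, at B3LYP-D3(BJ)/def2-SVP. The two members are about the same in the C2-C6 distance, the C5-N9 distance, the share of its change in bond order that C2-C6 has made and the share of its change in bond order that C5-N9 has made, all at the transition state. And where on the path does the saddle point stand? The transition state is early in both members.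

Where does each step end? The reaction energy in electronic energy between the separate, relaxed molecules of the two sides at ωB97M-V/def2-TZVP//B3LYP-D3(BJ)/def2-SVP in the gas phase for the propyl member, -64.4 kcal/mol, is higher than that for the methoxymethyl member, -67.3 kcal/mol.

Go back to the two barriers at the level of the geometries, where the barrier in electronic energy above the separated molecules at B3LYP-D3(BJ)/def2-SVP in the gas phase for the propyl member, 5.5 kcal/mol, is higher than that for the methoxymethyl member, 1.9 kcal/mol.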